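I start with the drawing. The step reads `O=C[C:1]([CH:2]=[CH2:9])=[CH2:6].Brc1ccc(C[CH:4]=[O:5])cc1>>O=C[C:1]1=[CH:2][CH2:9][O:5][C@@H:4](Cc2ccc(Br)cc2)[CH2:6]1`.

C1 carries the formyl group and stands between C2 and C6. C6 and C9 are the methylene ends of the two carbon-carbon double bonds, and they carry hydrogens alone. C4 is the aldehyde carbon, double-bonded to O5, and it carries a methylene group that leads to a benzene ring with a bromine on it.

Two bonds form: C6-C4 and C9-O5. C6-C1, C2-C9 and C4-O5 each drop to a single bond, and C1-C2 rises to a double bond. The product as drawn holds a ring of six atoms. As drawn, from left to right, this step is a hetero-Diels-Alder reaction of a diene with a heterodienophile.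

Now the calculation. The saddle point and the minima on both sides were optimised at B3LYP-D3(BJ)/def2-SVP. At the saddle point the reacting atoms form a ring of six atoms, and the transition state is endo. Every other level here is a single point on those structures.

How high is the barrier at the level of the geometry? What do the other levels give for this same saddle point? How far does each stand from the first?

Unless something else is named, an energy here is an electronic energy at B3LYP-D3(BJ)/def2-SVP in the gas phase and a barrier is counted from the separated molecules. I take the levels by their names: one basis set after another, then the other functional. I begin with a barrier of 14.7 kcal/mol at B3LYP-D3(BJ)/def2-SVP in the gas phase, in electronic energy, above the separated molecules. Next comes a barrier of 19.0 kcal/mol at B3LYP-D3(BJ)/def2-TZVP//B3LYP-D3(BJ)/def2-SVP in the gas phase, in electronic energy, above the separated molecules. The third entry in my notes is a barrier of 22.3 kcal/mol at ωB97X-D/def2-TZVP//B3LYP-D3(BJ)/def2-SVP in the gas phase, in electronic energy, above the separated molecules.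

Now the product against the reactants, in the same order. I start this list with a -32.7 kcal/mol reaction energy at B3LYP-D3(BJ)/def2-SVP in the gas phase, in electronic energy, between the separate, relaxed molecules of the two sides. Beside it I write a -26.6 kcal/mol reaction energy at B3LYP-D3(BJ)/def2-TZVP//B3LYP-D3(BJ)/def2-SVP in the gas phase, in electronic energy, between the separate, relaxed molecules of the two sides. I close the list with a -32.7 kcal/mol reaction energy at ωB97X-D/def2-TZVP//B3LYP-D3(BJ)/def2-SVP in the gas phase, in electronic energy, between the separate, relaxed molecules of the two sides.

Back to the barrier, and to the distance of each single point from the geometry's own level. I keep the order. Going from B3LYP-D3(BJ)/def2-SVP to B3LYP-D3(BJ)/def2-TZVP//B3LYP-D3(BJ)/def2-SVP, in electronic energy in the gas phase, raises the barrier, counted from the separated molecules, by 4.3 kcal/mol. For the remaining level, going from B3LYP-D3(BJ)/def2-SVP to ωB97X-D/def2-TZVP//B3LYP-D3(BJ)/def2-SVP, in electronic energy in the gas phase, raises the barrier, counted from the separated molecules, by 7.6 kcal/mol.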